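Which bonds does this step make, and between which atoms, when the diazo compound meets the alkene?

Let us read the groups off the drawing, starting on the left. In `CC(=O)[CH:7]=[N+:8]=[N-:5]`, a diazo ketone, an acetyl group and one hydrogen sit on C7. C7 is joined to N8, which carries the formal positive charge, and N8 is joined to the end nitrogen N5, which carries the formal negative charge. In `CS[CH:3]=[CH2:1]`, methyl vinyl sulfide, a methylthio group and one hydrogen sit on C3, and its double-bond partner C1 is a methylene end. On the right stands one molecule, `CS[C@H:3]1[N:5]=[N:8][C@@H:7](C(C)=O)[CH2:1]1`. As drawn, from left to right, this step is a 1,3-dipolar cycloaddition of a diazo compound to an alkene.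

Now take the two sides atom by atom. Two bonds form: C7-C1 forms, joining the acetyl-bearing carbon to the methylene end, and N5-C3 forms, joining the end nitrogen to the sulfur-bearing carbon. They close a ring that runs C3, N5, N8, C7, C1, and its two nitrogens are doubly bonded to each other and carry no formal charge. No bond is gone outright. C7-N8 drops to a single bond, and C1-C3 drops to a single bond. C3 and C7 are drawn as stereocentres.

The energies are electronic, in the gas phase; the geometries come from B3LYP-D3(BJ)/def2-SVP and stay the same at both levels; each reaction energy is taken between the separate, relaxed molecules of the two sides. This step's reaction energy reads -28.7 kcal/mol at M06-2X/def2-TZVP and -33.0 kcal/mol at ωB97M-V/def2-TZVP: a shift of -4.3 kcal/mol. In this class, with 719 steps counted, the median shift is -4.3 kcal/mol, with eight of ten between -4.9 kcal/mol and -3.6 kcal/mol; among those counted, this step lies inside that span. For a further step of this class, the class's rule gives its reaction energy at ωB97M-V/def2-TZVP as the one at M06-2X/def2-TZVP less 4.3 kcal/mol, usually to within 0.7 kcal/mol, that span's farthest reach from its median; it is the shift's spread that the margin measures: how near either level comes to the true value is another matter. Worked on this step, -28.7 kcal/mol less 4.3 kcal/mol makes -33.0 kcal/mol: the value at ωB97M-V/def2-TZVP, to the tenth.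

How often such an estimate holds was counted on some computed cases of the class; for further cases it may hold less often.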